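`CC[B:4](CC)[CH2:8]/[CH:5]=[CH:7]/c1ccco1>>CC[B:4](CC)[C@H:7](c1ccco1)[CH:5]=[CH2:8]`

`CC[B:4](CC)[CH2:8]/[CH:5]=[CH:7]/Cl>>CC[B:4](CC)[C@H:7](Cl)[CH:5]=[CH2:8]`

The pair shown is made of two reactions of a single class: from left to right as drawn, a 1,3-borotropic shift of an allylboron compound each time.

The single change between the two structures is the group on C7: a 2-furyl ring in the 2-furyl member, a chlorine atom in the chloro member. On the left-hand side of each reaction stands an allylboron compound. B4 carries two ethyl groups and is bonded to C8, a methylene carbon; C8 is bonded to C5, and C5 is double-bonded to C7. On the right-hand side stands an isomer with a vinyl group, made up of C5 and C8, attached to C7, and with B4 on C7 as well. The bond changes are the same in both members. B4-C7 forms and B4-C8 breaks. C8-C5 rises to a double bond, and C5-C7 drops to a single bond. The varied group sits directly on C7, an atom whose bonds change, on both sides of the arrow. On the left-hand side C7 is an alkene carbon at the other end of the three-carbon chain from C8, holding that group and one hydrogen. On the right-hand side C7 holds B4, C5, that group and one hydrogen. In the 2-furyl member C7 is bonded to the ring carbon next to the ring oxygen. In the chloro member the chlorine is bonded straight to C7.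

Two reaction energies within 1.0 kcal/mol of each other are too close to call; otherwise the more negative one is named as the lower; both reaction energies are defined alike: the difference between the reactant and the product, each at its lowest located minimum, with the left-hand side subtracted; the structures of reactants and products were optimised once, at B3LYP-D3(BJ)/def2-SVP, and their harmonic frequencies come from that level too; neither the level nor the medium changes: each number is a reaction energy at B3LYP-D3(BJ)/def2-SVP in the gas phase; the conditions behind a free energy are an ideal gas at 1 atm for each molecule, and 298.15 K.

In electronic energy the reaction energy of the 2-furyl member is 6.6 kcal/mol and that of the chloro member -1.8 kcal/mol; the chloro member's reaction energy is the lower of the two, by 8.4 kcal/mol.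

The 2-furyl member has a reaction energy of 8.0 kcal/mol in free energy, the chloro member one of -0.1 kcal/mol; the two differ by 8.1 kcal/mol, with the chloro member the lower.

On paper, the chloro member's reaction forwards and the 2-furyl member's backwards add up to an exchange, whose energy is the chloro member's reaction energy less the 2-furyl member's.

The shifts from electronic energy to free energy are +1.4 kcal/mol (the 2-furyl member) and +1.7 kcal/mol (the chloro member); the difference was -8.4 kcal/mol and becomes -8.1 kcal/mol: a change of 0.3 kcal/mol.

The count for this class covers 88 pairs built from 89 reactions: the median sizes are 0.7 kcal/mol for the shift of a reaction energy and 1.5 kcal/mol for the change of a difference; in eight pairs out of ten the change stays at 2.0 kcal/mol or less; 69 pairs can be ranked in electronic energy, and in free energy the ranking is unchanged in 63, reversed in none and lost, as too close, in 6; that count includes this pair.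

In the case of one more pair from this class, estimate the difference in free energy by the one in electronic energy; eight times out of ten the two lie within 2.0 kcal/mol; in 63 of the 69 ranked pairs the lower member stays the same; single reaction energies are shifted no more than differences in this class: 0.7 kcal/mol against 1.5 kcal/mol in the median; whether the harmonic treatment is right in itself, these counts do not say.

This pair's own difference changes by 0.3 kcal/mol between the two settings, within the rule's 2.0 kcal/mol; in electronic energy as in free energy, the lower reaction energy belongs to the chloro member.

How often such an estimate holds was counted on some computed cases of the class; for further cases it may hold less often.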